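Start at the reactant end of the path, with every bond still as drawn on the left: `C[C@@]1(CO)C[C@:9]2(C)[N:7]=[CH:3][C@H:1]1[N:2]=[N:8]2>>C[C@@]1(CO)C[C:9](C)=[N:7][CH:3]=[CH:1]1.[N:2]#[N:8]`. As drawn, from left to right, this step is a retro-Diels-Alder loss of dinitrogen from the bicyclic adduct of an azine and an alkene.

Note to self, get the skeleton straight. The left-hand molecule, `C[C@@:9]12C[C@@](C)(CO)[C@@H:1]([CH:3]=[N:7]1)[N:2]=[N:8]2`, is a bridged bicycle: two bridgehead carbons joined by three bridges of two atoms each. That makes eight ring atoms and three six-membered rings. The bridgeheads are C9 and C1. One bridge is N8 and N2, joined by a double bond, with N8 on C9 and N2 on C1. The second runs from C9 through N7 and C3 to C1, and N7 and C3 share a double bond. The third bridge is all carbon: a methylene group on C9, then a quaternary carbon on C1.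

Now the substituents, as drawn. C9 carries a methyl group and has no hydrogen: its four neighbours are the methyl carbon, N8, N7 and the methylene carbon. C1 carries one hydrogen, beside N2, C3 and the quaternary carbon. C3 also carries one hydrogen. The quaternary carbon next to C1 bears a methyl group and a hydroxymethyl group. N2, N8 and N7 bear nothing beyond their ring bonds.

What changes? Two bonds break, C9-N8 and N2-C1, and no bond forms between atoms that were unbonded. That cuts one whole bridge out of the bicycle, and its two nitrogens leave as `[N:2]#[N:8]`. N8-N2 rises to a triple bond. On the other side, C9-N7 rises to a double bond, C3-N7 drops to a single bond, and C1-C3 rises to a double bond. The double bond of the second bridge has moved, then: the chain C9, N7, C3, C1 now has two double bonds with a single bond between them.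

The remaining molecule, `C[C:9]1=[N:7][CH:3]=[CH:1][C@](C)(CO)C1`, is a single six-membered ring of five carbons and one nitrogen. The groups stay where they were: the methyl group on C9, one hydrogen each on C1 and C3, and the methyl and hydroxymethyl groups on the quaternary carbon, with the methylene group still linking that carbon to C9.

The question for the path: how far have the two breaking bonds come at the saddle point?

At B3LYP-D3(BJ)/def2-SVP in the gas phase: electronic energies, counted from the minimum at the reactant end of the path; a bond's progress is the share made of its change in Wiberg bond order between the path's two ends. 5.9 kcal/mol up to the saddle point, -37.0 kcal/mol from end to end of the path. At the saddle point C9-N8 measures 1.81 Å (bond order 0.57) and N2-C1 measures 1.82 Å (bond order 0.59). At the saddle point the two breaking bonds have come 37% of their way on the mean; its class, 376 steps computed alike, has a median of 39%, with eight of ten from 36% to 42%: this step lies at the lower edge of that span, within a point of its end. Halved at the median of their reaction energies, -35.3 kcal/mol, these steps show a median of 38% at the saddle points of the more downhill half and of 39% in the other half: within a point of each other: in this class the two halves do not part; this step is of the more downhill half. Its class beside two others computed alike, in the order of their median reaction energies; each gives that median and the median of how far the bonds have come at the saddle points: this step's class, 376 steps: -35.3 kcal/mol, 39%; a [2,3]-sigmatropic rearrangement of an allylic sulfoxide or selenoxide (the Mislow-Evans type), 97 steps: -10.3 kcal/mol, 45%; a 1,3-shift of a silyl group from nitrogen to oxygen, 162 steps: +4.6 kcal/mol, 52%. A next step of this step's class has 3 points to allow for around the class's median: eight of ten or more of its steps keep within that. At the more reliable ωB97M-V/def2-TZVP the median reaction energy for the [2,3]-sigmatropic rearrangement of an allylic sulfoxide or selenoxide would be about -1 kcal/mol in place of -10.3 kcal/mol. In solution an allylic sulfoxide is as a rule more stable than its sulfenate, so that rearrangement usually runs slightly uphill.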